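The question is how high the barrier of this step stands, and which number one means by that barrier. In `Clc1cc[c:5]([N:3]=[N+:4]=[N-:2])[n:7]n1` the azide chain N3, N4, N2 sits on C5, and C5 is bonded to the ring nitrogen N7. Next to N7 stands a second ring nitrogen, and the carbon beyond it carries the chlorine. The product is `Clc1cc[c:5]2[n:3][n:4][n:2][n:7]2n1`. The product has a five-membered ring fused to the six-membered ring. The one bond drawn as new is N7-N2, and no bond is drawn as breaking. As drawn, from left to right, this step is an azide-tetrazole ring closure.

From the structures one would expect the cost to lie in bending the azide chain and in N7 committing its lone pair to the new bond. The gain should come from that new bond and the new ring. The forecaster reasoned that an electron-poor ring with two adjacent nitrogens and a chlorine would make the lone pair on N7 less available and raise the barrier a little. The forecaster expected the closed product to lie below the open azide, though the same ring should weaken this preference slightly.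

For the numbers that now come, energies are given in electronic energy at ωB97M-V/def2-TZVP//B3LYP-D3(BJ)/def2-SVP in the gas phase, unless something else is named, and a barrier is counted from the reactant at its lowest located minimum. The answer to the question is a 19.5 kcal/mol barrier in electronic energy above the reactant at its lowest located minimum at ωB97M-V/def2-TZVP//B3LYP-D3(BJ)/def2-SVP in the gas phase. The blind forecast of 21.0 kcal/mol for the barrier in electronic energy above the reactant at its lowest located minimum at ωB97M-V/def2-TZVP//B3LYP-D3(BJ)/def2-SVP in the gas phase was 1.5 kcal/mol too high, which counts as a hit.

Now the kinds of energy, beginning from that bare electronic barrier. Zero-point energy is the vibrational energy that a molecule keeps even in its lowest vibrational state. With this term included, the calculation has a 19.0 kcal/mol barrier in electronic energy with zero-point energy above the reactant at its lowest located minimum at ωB97M-V/def2-TZVP//B3LYP-D3(BJ)/def2-SVP in the gas phase. Going from electronic energy to electronic energy with zero-point energy at B3LYP-D3(BJ)/def2-SVP in the gas phase moves the barrier, counted from the reactant at its lowest located minimum, by 0.5 kcal/mol, which counts as about the same. Enthalpy brings an 18.4 kcal/mol barrier in enthalpy above the reactant at its lowest located minimum at ωB97M-V/def2-TZVP//B3LYP-D3(BJ)/def2-SVP in the gas phase. Free energy brings a 19.9 kcal/mol barrier in free energy (harmonic, 1 atm) above the reactant at its lowest located minimum at ωB97M-V/def2-TZVP//B3LYP-D3(BJ)/def2-SVP in the gas phase. Going from electronic energy to free energy (harmonic, 1 atm) at B3LYP-D3(BJ)/def2-SVP in the gas phase moves the barrier, counted from the reactant at its lowest located minimum, by 0.4 kcal/mol, which counts as about the same. Treating the low modes apart gives a 19.7 kcal/mol barrier in free energy (low modes after Grimme, 1 atm) above the reactant at its lowest located minimum at ωB97M-V/def2-TZVP//B3LYP-D3(BJ)/def2-SVP in the gas phase. The change of standard state gives a 19.9 kcal/mol barrier in free energy (harmonic, 1 M) above the reactant at its lowest located minimum at ωB97M-V/def2-TZVP//B3LYP-D3(BJ)/def2-SVP in the gas phase. With both changes in place, the result is a 19.7 kcal/mol barrier in free energy (low modes after Grimme, 1 M) above the reactant at its lowest located minimum at ωB97M-V/def2-TZVP//B3LYP-D3(BJ)/def2-SVP in the gas phase.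

The next variable is the level of theory. Keeping the structures of the saddle point and of the minima on both sides as B3LYP-D3(BJ)/def2-SVP gave them, the barrier in electronic energy above the reactant at its lowest located minimum in the gas phase is 19.0 kcal/mol at B3LYP-D3(BJ)/def2-SVP, 17.9 kcal/mol at B3LYP/6-31G(d), 21.7 kcal/mol at M06-2X/6-311+G(d,p), 19.3 kcal/mol at PBE0-D3(BJ)/def2-SVP and 19.5 kcal/mol at ωB97M-V/def2-TZVP. Taken one at a time, in electronic energy in the gas phase, the change from B3LYP-D3(BJ)/def2-SVP to B3LYP/6-31G(d)//B3LYP-D3(BJ)/def2-SVP lowers the barrier, counted from the reactant at its lowest located minimum, by 1.1 kcal/mol. Next, in electronic energy in the gas phase, the change from B3LYP-D3(BJ)/def2-SVP to M06-2X/6-311+G(d,p)//B3LYP-D3(BJ)/def2-SVP raises the barrier, counted from the reactant at its lowest located minimum, by 2.7 kcal/mol. Last, in electronic energy in the gas phase, the change from B3LYP-D3(BJ)/def2-SVP to PBE0-D3(BJ)/def2-SVP//B3LYP-D3(BJ)/def2-SVP moves the barrier, counted from the reactant at its lowest located minimum, by 0.3 kcal/mol, which counts as about the same.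

What remains is where the step leads. The step ends with a -9.0 kcal/mol reaction energy in electronic energy between the minima at the two ends of the path at ωB97M-V/def2-TZVP//B3LYP-D3(BJ)/def2-SVP in the gas phase. The same path also carries a -4.0 kcal/mol reaction energy in electronic energy between the minima at the two ends of the path at B3LYP-D3(BJ)/def2-SVP in the gas phase. The step also has a -9.0 kcal/mol reaction energy in electronic energy between the separate, relaxed molecules of the two sides at ωB97M-V/def2-TZVP//B3LYP-D3(BJ)/def2-SVP in the gas phase. As to the energy of the whole step, the blind forecast of -6.0 kcal/mol for the reaction energy in electronic energy between the separate, relaxed molecules of the two sides at ωB97M-V/def2-TZVP//B3LYP-D3(BJ)/def2-SVP in the gas phase was 3.0 kcal/mol too high.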